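Student: In this step, how far along its path does the saddle point lie, and how does that compare with other steps of its class?

Tutor: Let us take it slowly and begin with the groups on the drawing, `CS[C:3](=[S:4])[O:8][C@@H:2]1C(=O)CCC[CH2:6]1>>CS[C:3]([SH:4])=[O:8].O=C1CCC[CH:6]=[CH:2]1`. The reactant, `CS[C:3](=[S:4])[O:8][C@H:2]1[CH2:6]CCCC1=O`, is built on a six-membered carbon ring that holds a ketone. C2 is a ring carbon, and it bears one hydrogen and the oxygen O8, with the ketone carbon as its neighbour in the ring. C2 is also a stereocentre as drawn. On its other side lies C6, a ring methylene carbon with two hydrogens, of which H6 is the one that moves. C6 carries nothing beyond those hydrogens and its two ring neighbours. The ketone therefore stands right beside the carbon that bears O8. From C2, O8 leads out of the ring to C3, the carbon of a xanthate ester. C3 carries three groups: O8, a methylsulfanyl group and the sulfur S4, joined to C3 by a double bond.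

Two molecules stand on the right. One, `O=C1[CH:2]=[CH:6]CCC1`, is cyclohexenone: the same six-membered carbon ring with its ketone in place, now with a double bond between C6 and C2, right next to the ketone carbon. The other, `CS[C:3](=[O:8])[SH:4]`, is what remains of the xanthate: C3 keeps its methylsulfanyl group, has a double bond to O8 and a single bond to S4, and S4 holds the former H6.

The step drawn here, read from left to right, is a Chugaev elimination.

Now follow the atoms around, one bond at a time. H6 starts on C6 and ends on S4: H6-S4 forms and H6-C6 breaks. C2-O8 breaks, and this separates the xanthate part from the carbon ring. C6-C2 rises to a double bond. O8-C3 rises to a double bond, and C3-S4 drops to a single bond. That makes one bond formed, two broken and three changed in order, all in the same step. Walk along these atoms and the loop closes: at the saddle point the reacting atoms form a ring of six atoms, running H6, C6, C2, O8, C3, S4 and back to H6. The methylsulfanyl group on C3 and the ketone carbon on C2 stand next to that ring of atoms, and neither has a bond that changes.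

A bond's progress is the share made of its change in Wiberg bond order from end to end of the path; the energies, electronic, in the gas phase, at B3LYP-D3(BJ)/def2-SVP, count from the minimum at the reactant end of the path. 35.7 kcal/mol up to the saddle point, -2.7 kcal/mol from end to end of the path. The saddle point in numbers: H6-S4 1.87 Å (bond order 0.27), H6-C6 1.21 Å (bond order 0.63) and C2-O8 2.05 Å (bond order 0.32). 41%: so far, on the mean, the three forming and breaking bonds have come at the saddle point; over 42 steps of the class, computed alike, the median is 45%, and the middle eight tenths run from 40% to 50%: this step lies at the lower edge of that span. Halved at the median of their reaction energies, +2.6 kcal/mol, these steps show a median of 41% at the saddle points of the half with the lower reaction energies and of 48% in the other half: in this class the bonds have come less far at the saddle points of the steps with the lower reaction energies; this step is of the half with the lower reaction energies. Beside two other classes computed alike, from the most downhill on, each with its median reaction energy and the median of how far the bonds have come at its saddle points: 67 steps of the kind an allylboration of an aldehyde: -36.4 kcal/mol, 38%; 94 steps of the kind a six-electron ring closure of a dienylketene to a cyclohexa-2,4-dienone: -28.2 kcal/mol, 28%; this step's own class, 42 steps: +2.6 kcal/mol, 45%. This step's barrier is better taken from ωB97M-V/def2-TZVP, which on the same geometries gives 42.8 kcal/mol.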